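Question: what does "the barrier" of this step mean, and how many numbers can stand under that name?

Two bonds change in `C1CC[S:7]C1.CC[CH:2](CC)[Cl:1]>>CC[CH:2](CC)[S+:7]1CCCC1.[Cl-:1]`: S7-C2 forms and C2-Cl1 breaks. As drawn, from left to right, this step is a bimolecular alkylation of a sulfide by an alkyl halide to a sulfonium salt.

Read from the structures, the sulfide is a five-membered ring, and that ring stays whole in the product. The carbon C2 starts with two ethyl groups, one hydrogen and Cl1. It keeps both ethyl groups and its hydrogen, and S7 takes the place of Cl1. S7 ends with three bonds to carbon and a formal positive charge, and Cl1 ends as the chloride anion. Two neutral molecules on the left become a cation and an anion on the right.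

Three questions are open. How high does the saddle point between the two sides stand? Does that height depend on the kind of energy quoted? And what becomes of it when the same geometries are taken to other levels?

The level is ωB97M-V/def2-TZVP//B3LYP-D3(BJ)/ma-def2-SVP (with p functions on hydrogen) in a conductor-like polarizable continuum model of acetonitrile and the energies are given in electronic energy, unless something else is named; a barrier is counted from the separated molecules; the geometries were optimised in that medium too. Counted that way, the step faces a 21.3 kcal/mol barrier in electronic energy above the separated molecules at ωB97M-V/def2-TZVP//B3LYP-D3(BJ)/ma-def2-SVP (with p functions on hydrogen) in a conductor-like polarizable continuum model of acetonitrile.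

Now the kinds of energy, one at a time. Zero-point energy comes first, and with it the step has a 20.7 kcal/mol barrier in electronic energy with zero-point energy above the separated molecules at ωB97M-V/def2-TZVP//B3LYP-D3(BJ)/ma-def2-SVP (with p functions on hydrogen) in a conductor-like polarizable continuum model of acetonitrile. Enthalpy is the next entry, with a 21.2 kcal/mol barrier in enthalpy above the separated molecules at ωB97M-V/def2-TZVP//B3LYP-D3(BJ)/ma-def2-SVP (with p functions on hydrogen) in a conductor-like polarizable continuum model of acetonitrile. The same saddle point then carries a 30.5 kcal/mol barrier in free energy (harmonic, 1 atm) above the separated molecules at ωB97M-V/def2-TZVP//B3LYP-D3(BJ)/ma-def2-SVP (with p functions on hydrogen) in a conductor-like polarizable continuum model of acetonitrile.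

The treatment of low modes after Grimme gives each vibration an entropy between that of a harmonic oscillator and that of a free rotor, the closer to the rotor the softer the vibration, while zero-point energy and enthalpy stay harmonic. Applied to this step, it yields a 32.2 kcal/mol barrier in free energy (low modes after Grimme, 1 atm) above the separated molecules at ωB97M-V/def2-TZVP//B3LYP-D3(BJ)/ma-def2-SVP (with p functions on hydrogen) in a conductor-like polarizable continuum model of acetonitrile.

The standard state is the remaining choice among the kinds of energy. The harmonic treatment then yields a 28.6 kcal/mol barrier in free energy (harmonic, 1 M) above the separated molecules at ωB97M-V/def2-TZVP//B3LYP-D3(BJ)/ma-def2-SVP (with p functions on hydrogen) in a conductor-like polarizable continuum model of acetonitrile. The treatment after Grimme yields a 30.3 kcal/mol barrier in free energy (low modes after Grimme, 1 M) above the separated molecules at ωB97M-V/def2-TZVP//B3LYP-D3(BJ)/ma-def2-SVP (with p functions on hydrogen) in a conductor-like polarizable continuum model of acetonitrile.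

What do other levels give on the same structures? With the saddle point and the minima on both sides kept as optimised at B3LYP-D3(BJ)/ma-def2-SVP (with p functions on hydrogen), the barrier in electronic energy above the separated molecules in a conductor-like polarizable continuum model of acetonitrile comes to 11.5 kcal/mol at B3LYP-D3(BJ)/ma-def2-SVP (with p functions on hydrogen), 14.9 kcal/mol at B3LYP-D3(BJ)/def2-TZVP, 19.6 kcal/mol at PBE0-D3(BJ)/def2-TZVP and 21.3 kcal/mol at ωB97M-V/def2-TZVP.

Where does the step lead? The path has a -0.8 kcal/mol reaction energy in electronic energy between the minima at the two ends of the path at ωB97M-V/def2-TZVP//B3LYP-D3(BJ)/ma-def2-SVP (with p functions on hydrogen) in a conductor-like polarizable continuum model of acetonitrile. The same path has a -4.6 kcal/mol reaction energy in electronic energy between the minima at the two ends of the path at B3LYP-D3(BJ)/ma-def2-SVP (with p functions on hydrogen) in a conductor-like polarizable continuum model of acetonitrile.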